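`C[B:2](C)[CH2:6]/[CH:4]=[CH:1]/OC(F)(F)F`

Notes on this boron step, for later. B2 carries two methyl groups and sits on C6, a methylene end. C6 is joined to C4, and C4 is double-bonded to C1. C1 carries one hydrogen and the trifluoromethoxy group, so boron starts at the far end of the three-carbon chain from that group.

The step as drawn: `C[B:2](C)[CH2:6]/[CH:4]=[CH:1]/OC(F)(F)F>>C[B:2](C)[C@H:1](OC(F)(F)F)[CH:4]=[CH2:6]`

On the right, B2 sits on C1, next to the oxygen, and C6 is the terminal methylene of a vinyl group. So B2-C1 forms and B2-C6 breaks. C6-C4 rises to a double bond and C4-C1 drops to a single bond.

The step drawn here, read from left to right, is a 1,3-borotropic shift of an allylboron compound.

The forecaster reasoned that the empty orbital on B2 would overlap the alkene, with B2 bridging C1 and C6. It reasoned that the new bond would be built while the old one came undone, on a path with a single saddle and no intermediate. The forecaster expected the product to lie somewhat above the reactant, since boron would end on a carbon next to oxygen and the enol ether conjugation would be lost. The forecaster concluded that the transition state should be late, with cleavage of B2-C6 running ahead of the approach of B2 to C1. For the barrier, the forecaster reasoned that a penalty for putting boron on the oxygen-bearing carbon would be partly offset by activation of C1.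

Now the path. The level is B3LYP-D3(BJ)/def2-SVP in the gas phase and the energies are given in electronic energy, unless something else is named; a barrier is counted from the minimum at the reactant end of the path. By bond order is meant the Wiberg bond order in the IAO basis, by charge the IAO charge.

Look at B2 and its two carbons, C1 and C6: 25% into the stretch of the path in which the bonds change, the electronic energy at B3LYP-D3(BJ)/def2-SVP in the gas phase stands at 6.6 kcal/mol above the minimum at the reactant end of the path; B2-C1 is 2.44 Å long (bond order 0.17), B2-C6 is 1.61 Å long (0.91).

Where does the transition state lie? The transition state lies at 63% of the stretch of the path in which the bonds change. The blind forecast that the transition state would be late does not hold: judged by how far the bond changes have come at the transition state, 55% on average (under 40% early, over 60% late), the transition state is central; the per cent of the stretch says where it lies on the way, which is another measure.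

Back to B2-C1 and B2-C6: 63% into the stretch of the path in which the bonds change, the electronic energy at B3LYP-D3(BJ)/def2-SVP in the gas phase stands at 15.7 kcal/mol above the minimum at the reactant end of the path; B2-C1 is 1.78 Å long (bond order 0.62), B2-C6 is 1.88 Å long (0.54).

The point at 63% of that stretch is not the path's end: its energy stands 15.3 kcal/mol above the minimum at the product end of the path. The step comes with a reaction energy of 0.4 kcal/mol in electronic energy between the minima at the two ends of the path at B3LYP-D3(BJ)/def2-SVP in the gas phase.

How high is the climb? The larger basis and the second functional come in here: the calculation gives a barrier in electronic energy above the minimum at the reactant end of the path at ωB97M-V/def2-TZVP//B3LYP-D3(BJ)/def2-SVP in the gas phase that comes to 13.9 kcal/mol. Beside it stands a barrier in electronic energy above the minimum at the reactant end of the path at B3LYP-D3(BJ)/def2-SVP in the gas phase that comes to 15.7 kcal/mol. The blind forecast of 16.0 kcal/mol for the barrier in electronic energy above the minimum at the reactant end of the path at B3LYP-D3(BJ)/def2-SVP in the gas phase lies 0.3 kcal/mol over the calculated value and counts as a hit.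

On the shape of the path, the blind forecast that the path would run in one stage holds: along the path the bonds change in one stage.

Last, the timing of the two boron bonds. The forecast that B2-C6 would change before B2-C1 along the path has the numbers leaning against it: the bond orders put B2-C1 ahead, though the lead is not large enough on every measure for a firm call.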